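One molecule, three fragments. That was the forecaster's first thought on seeing `[CH3:6]/[C:2]([CH2:1][OH:3])=N/O` drawn beside `C=C=NO`, `C=O` and `[H][H]`. I want to follow that thought before I look at any number.

I read the drawing myself. C2 is the oxime carbon. It carries the methyl carbon C6 on one side and the hydroxymethyl carbon C1 on the other. C1 carries O3, and O3 carries H3. H6 is one of the methyl hydrogens. So H6, C6, C2, C1, O3 and H3 close a ring of six atoms. Within it C6-H6 breaks, C2-C1 breaks, O3-H3 breaks, and H6-H3 forms. C6-C2 rises to a double bond. C1-O3 rises to a double bond.

Now the forecast. The forecaster reasoned that expelling dihydrogen through such a ring should be among the most demanding steps of its kind. It reasoned that the two hydrogens would have to meet from a carbon and an oxygen several bonds apart, while two further bonds would have to reorganise alongside. The forecaster thought that the oxime nitrogen and the emerging carbonyl group would help only slightly. The forecaster therefore expected a barrier well above that of an ordinary pericyclic step. For the geometry, the forecaster expected C2-C1 to be stretched substantially but still interacting. It expected H6-H3 to be largely made, since the forecaster argued that the strong new bond should already be paying back for the fragmentation to be feasible. The forecaster judged that breaking and forming would be roughly balanced, so it expected a central transition state.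

I commit to that as the expectation. Now the calculation, geometry ahead of energy.

I start from the reactant, where the calculation gives a C2-C1 distance of 1.52 Å at the reactant end of the path and an O3-H3 distance of 0.97 Å. At the saddle point it gives 0.87 Å for H6-H3 and 1.65 Å for C6-H6 and 2.23 Å for C2-C1 and 1.44 Å for O3-H3 at the transition state. For reference, the free product has an H6-H3 distance of 0.76 Å at the product end of the path.

How far has each bond gone? A convention is needed here: by bond order is meant the Wiberg bond order in the IAO basis, by charge the IAO charge, at B3LYP-D3(BJ)/def2-SVP. With that set, the calculation finds that the four forming and breaking bonds have made 69% of their change in bond order on average at the transition state. The ring moves with a synchronicity of 0.97 at the transition state, and the path has a single stage.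

Next the height. The convention for the energies: the level is M06-2X/def2-TZVP//B3LYP-D3(BJ)/def2-SVP in the gas phase and the energies are given in electronic energy, unless something else is named; a barrier is counted from the minimum at the reactant end of the path. The calculation gives a barrier of 109.3 kcal/mol in electronic energy above the minimum at the reactant end of the path at M06-2X/def2-TZVP//B3LYP-D3(BJ)/def2-SVP in the gas phase. For the whole fragmentation it gives a reaction energy of 69.3 kcal/mol in electronic energy between the minima at the two ends of the path at M06-2X/def2-TZVP//B3LYP-D3(BJ)/def2-SVP in the gas phase.

Now I go guess by guess. On the height: the blind forecast of 78.0 kcal/mol for the barrier in electronic energy above the minimum at the reactant end of the path at M06-2X/def2-TZVP//B3LYP-D3(BJ)/def2-SVP in the gas phase came out 31.3 kcal/mol too low. On the carbon-carbon distance: the blind forecast of 2.10 Å for C2-C1 at the transition state came out 0.13 Å too short, which counts as a hit. On the new bond between the hydrogens: the forecast of 1.05 Å for H6-H3 came out 0.18 Å too long. On the place of the saddle point along the path: the blind forecast that the transition state would be central does not hold: this is a late transition state.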